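`[N-:3]=[N+:1]=[O:7].COC(=O)[C:9](CO)=[CH2:6]`

Note to self, start with the ring of five reacting atoms at the saddle point: N3, N1, O7, C9 and C6, all labelled in the reaction as drawn, `[N-:3]=[N+:1]=[O:7].COC(=O)[C:9](CO)=[CH2:6]>>COC(=O)[C@@:9]1(CO)[O:7][N:1]=[N:3][CH2:6]1`. The step drawn here, read from left to right, is a 1,3-dipolar cycloaddition of nitrous oxide to an alkene.

Nitrous oxide, `[N-:3]=[N+:1]=[O:7]`, is a chain of three atoms, with N1 in the centre, N3 at one end and O7 at the other. As drawn, N1 carries a formal positive charge and N3 a formal negative charge, while O7 is uncharged. N1 has a double bond to each of its neighbours.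

The alkene, `[CH2:6]=[C:9](CO)C(=O)OC`, has its double bond between C9 and C6. C6 is a plain methylene end with two hydrogens. C9 carries two groups: a methyl ester, attached through its carbonyl carbon, and a hydroxymethyl group. Neither partner has a ring or a stereocentre. The ester and the hydroxymethyl group hold none of the bonds that change.

Two bonds form. O7-C9 forms, joining the oxygen end of nitrous oxide to the carbon with the two groups. N3-C6 forms, joining the nitrogen end to the methylene end. O7-N1 drops to a single bond, and C9-C6 drops to a single bond. Nothing breaks as drawn, and every atom of both molecules stands in the one product.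

That product, `COC(=O)[C@:9]1(CO)[CH2:6][N:3]=[N:1][O:7]1`, has a new five-membered ring of C9, O7, N1, N3 and C6, with a double bond between N1 and N3 and no formal charges. C9 now bears O7, C6, the ester and the hydroxymethyl group, and it is a stereocentre, drawn with one configuration.

B3LYP-D3(BJ)/def2-SVP, gas phase, for energies, geometries and harmonic frequencies alike; in this class two molecules meet at the saddle point, and both barriers count from the separated molecules. Added here is the change in zero-point energy, the energy that a molecule's vibrations keep even at absolute zero. 22.4 kcal/mol in electronic energy, 23.2 kcal/mol with zero-point energy: a correction of +0.8 kcal/mol. 76 reactions counted for the class: a median correction of +0.8 kcal/mol, four in five between +0.5 kcal/mol and +1.1 kcal/mol. For a further reaction of the class: its electronic barrier plus 0.8 kcal/mol, margin 0.3 kcal/mol: enough in at least four of five counted reactions. Here: 23.2 kcal/mol by the sum, 23.2 kcal/mol by the calculation: 0.0 kcal/mol apart, inside the margin.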